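The molecules `[CH:3]#[N+:5][NH-:4]` and `COc1cccc(C[C:6]#[CH:1])c1` are the common start of two paths, which differ in which carbon of the triple bond meets which end of the three-atom chain. In the first molecule, C3 carries a hydrogen and is drawn with a triple bond to N5; N5 bears the positive formal charge, and N4, which also carries a hydrogen, bears the negative one. In the second molecule, the triple bond joins C6 and C1. C6 carries the methylene group that links it to the methoxy-substituted benzene ring, and C1 carries a hydrogen.

The substituted carbon at nitrogen path is drawn as `[CH:3]#[N+:5][NH-:4].COc1cccc(C[C:6]#[CH:1])c1>>COc1cccc(C[c:6]2[nH:4][n:5][cH:3][cH:1]2)c1`: C3-C1 and N4-C6 form. The substituted carbon at carbon path is drawn as `[CH:3]#[N+:5][NH-:4].COc1cccc(C[C:6]#[CH:1])c1>>COc1cccc(C[c:6]2[cH:3][n:5][nH:4][cH:1]2)c1`: C3-C6 and N4-C1 form. Each path thus makes one carbon-carbon bond and one carbon-nitrogen bond, and only the partners are exchanged. Both end in a five-membered ring, in which N4 stays bonded to N5, N5 to C3, and C1 to C6. The products are `COc1cccc(Cc2ccn[nH]2)c1`, where the ring carbon bearing the methylene group stands beside the nitrogen that carries a hydrogen, and `COc1cccc(Cc2cn[nH]c2)c1`, where that ring carbon stands between two carbons that each carry a hydrogen.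

By bond order is meant the Wiberg bond order in the IAO basis, by charge the IAO charge, at B3LYP-D3(BJ)/def2-SVP. Three questions are open. How far have the new bonds come at each transition state? How high is each barrier? What, if anything, sets the two transition states apart?

The calculation locates a saddle point for each path, and in each the reacting atoms form a ring of five atoms. The saddle point that joins C6 to N4 shows lengths of 2.31 Å for C3-C1 and 2.44 Å for N4-C6 at the transition state of the substituted carbon at nitrogen path. Does one of these two bonds have the lead? C3-C1 and N4-C6 are about equally far along at the transition state of the substituted carbon at nitrogen path. The saddle point that joins C6 to C3 shows lengths of 2.31 Å for C3-C6 and 2.39 Å for N4-C1 at the transition state of the substituted carbon at carbon path. The same question applies here, and C3-C6 and N4-C1 are about equally far along at the transition state of the substituted carbon at carbon path. Where do these structures stand along their paths? The transition state is early in both paths.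

Now the barriers. Unless something else is named, an energy here is an electronic energy at ωB97M-V/def2-TZVP on geometries from B3LYP-D3(BJ)/def2-SVP in the gas phase and a barrier is counted from the separated molecules. In the calculation, the barrier in electronic energy above the separated molecules at ωB97M-V/def2-TZVP//B3LYP-D3(BJ)/def2-SVP in the gas phase on the substituted carbon at carbon path, 8.2 kcal/mol, and that on the substituted carbon at nitrogen path, 7.6 kcal/mol, are about the same. Expressed as a gap, the barrier in electronic energy above the separated molecules at ωB97M-V/def2-TZVP//B3LYP-D3(BJ)/def2-SVP in the gas phase of the substituted carbon at nitrogen path and that of the substituted carbon at carbon path lie 0.6 kcal/mol apart, which counts as about the same. As for a verdict, the substituted carbon at nitrogen path and the substituted carbon at carbon path lie too close to name a winner.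

What do the charges add? The two paths are about the same in the charge on C3 and the charge on N4, all at the transition state. That leaves the two carbons of the former triple bond. One saddle point carries C1 with a charge of -0.25 e at the transition state of the substituted carbon at nitrogen path and C6 with a charge of -0.02 e. The other carries C1 with a charge of -0.22 e at the transition state of the substituted carbon at carbon path and C6 with a charge of -0.05 e.

What about the two products? The reaction energy in electronic energy between the separate, relaxed molecules of the two sides at ωB97M-V/def2-TZVP//B3LYP-D3(BJ)/def2-SVP in the gas phase on the substituted carbon at nitrogen path, -112.6 kcal/mol, is lower than that on the substituted carbon at carbon path, -110.1 kcal/mol. The method that produced the geometries also gives barriers of its own: the barrier in electronic energy above the separated molecules at B3LYP-D3(BJ)/def2-SVP in the gas phase on the substituted carbon at carbon path, 5.4 kcal/mol, is higher than that on the substituted carbon at nitrogen path, 4.2 kcal/mol.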